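I begin with the drawing: `COC(=O)[C:6](C)=[N+:1]=[N-:9].CCN(C)[C:3]#[N:8]>>CCN(C)[C:3]1=[N:8][N:9]=[N:1][C@:6]1(C)C(=O)OC`. C6 bears a methyl group and an ester group. It is bonded to N1, and N1 to N9. N1 carries a formal plus charge, N9 a formal minus charge. On the other partner, C3 carries a nitrogen with an ethyl and a methyl group, and C3-N8 is a triple bond. N8 has no other neighbour.

Now I match the ends. C6 meets C3, and N9 meets N8. Two bonds form: C6-C3 and N9-N8. C6-N1 drops to a single bond. C3-N8 is drawn double in the product. The product has C6, N1, N9, N8 and C3 in a ring of five atoms, with C6 holding both its methyl and its ester group.

As drawn, from left to right, this step is a 1,3-dipolar cycloaddition of a diazo compound to a cyano group.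

The calculation has the reacting atoms of the saddle point in a ring of five atoms. The saddle point and the minima on both sides were optimised at B3LYP-D3(BJ)/def2-SVP. I hold those structures fixed. Every other level is a single point on them.

Two questions are open. How high is the barrier? How far does that number differ from level to level?

The level is B3LYP-D3(BJ)/def2-SVP in the gas phase, the energies are given in electronic energy and a barrier is counted from the separated molecules, unless something else is named. I start where the structures were found, and the calculation gives a barrier that comes to 21.1 kcal/mol in electronic energy above the separated molecules at B3LYP-D3(BJ)/def2-SVP in the gas phase.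

I go through the single points in turn. The first delivers a barrier that comes to 28.9 kcal/mol in electronic energy above the separated molecules at B3LYP/6-31G(d)//B3LYP-D3(BJ)/def2-SVP in the gas phase. The second yields a barrier that comes to 19.8 kcal/mol in electronic energy above the separated molecules at B3LYP-D3(BJ)/6-31G(d)//B3LYP-D3(BJ)/def2-SVP in the gas phase. The third returns a barrier that comes to 23.8 kcal/mol in electronic energy above the separated molecules at PBE0-D3(BJ)/def2-TZVP//B3LYP-D3(BJ)/def2-SVP in the gas phase. The fourth brings a barrier that comes to 26.3 kcal/mol in electronic energy above the separated molecules at ωB97X-D/6-311+G(d,p)//B3LYP-D3(BJ)/def2-SVP in the gas phase.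

Now the reaction energies. I keep the same sequence, beginning with the level of the structures, which assigns the step a -17.4 kcal/mol reaction energy in electronic energy between the separate, relaxed molecules of the two sides at B3LYP-D3(BJ)/def2-SVP in the gas phase. The first single point assigns a -10.2 kcal/mol reaction energy in electronic energy between the separate, relaxed molecules of the two sides at B3LYP/6-31G(d)//B3LYP-D3(BJ)/def2-SVP in the gas phase. The second has a -19.5 kcal/mol reaction energy in electronic energy between the separate, relaxed molecules of the two sides at B3LYP-D3(BJ)/6-31G(d)//B3LYP-D3(BJ)/def2-SVP in the gas phase. The third has a -21.6 kcal/mol reaction energy in electronic energy between the separate, relaxed molecules of the two sides at PBE0-D3(BJ)/def2-TZVP//B3LYP-D3(BJ)/def2-SVP in the gas phase. The fourth has a -19.5 kcal/mol reaction energy in electronic energy between the separate, relaxed molecules of the two sides at ωB97X-D/6-311+G(d,p)//B3LYP-D3(BJ)/def2-SVP in the gas phase.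

One thing remains. How large is each shift of the barrier, set against the level of the structures? I take the single points once again in the same sequence.

In electronic energy in the gas phase, the change from B3LYP-D3(BJ)/def2-SVP to B3LYP/6-31G(d)//B3LYP-D3(BJ)/def2-SVP raises the barrier, counted from the separated molecules, by 7.8 kcal/mol. For the second single point, in electronic energy in the gas phase, the change from B3LYP-D3(BJ)/def2-SVP to B3LYP-D3(BJ)/6-31G(d)//B3LYP-D3(BJ)/def2-SVP lowers the barrier, counted from the separated molecules, by 1.3 kcal/mol. For the third, in electronic energy in the gas phase, the change from B3LYP-D3(BJ)/def2-SVP to PBE0-D3(BJ)/def2-TZVP//B3LYP-D3(BJ)/def2-SVP raises the barrier, counted from the separated molecules, by 2.7 kcal/mol. And for the fourth, in electronic energy in the gas phase, the change from B3LYP-D3(BJ)/def2-SVP to ωB97X-D/6-311+G(d,p)//B3LYP-D3(BJ)/def2-SVP raises the barrier, counted from the separated molecules, by 5.2 kcal/mol.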